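What happens to this chlorinated five-membered ring ketone along its reaction path, and how high is the climb?

Let us begin with the drawing: `CC(C)C[C:1]1=[C:2](Cl)[CH2:7][C:5](=[O:3])[CH2:4]1>>CC(C)C[C:1]([C:2](Cl)=[CH2:7])=[CH2:4].[C-:5]#[O+:3]`. The reactant is a five-membered ring with one double bond and one ketone group. Going round it from the carbonyl carbon C5, you meet the methylene carbon C7, then C2, which bears the chlorine, then C1, which bears the isobutyl group, then the methylene carbon C4, which links back to C5. O3 is the carbonyl oxygen on C5. The chlorine and the isobutyl group thus sit on the two alkene carbons, and each of them stands next to one methylene carbon. Neither group sits on C5 itself. C5 has exactly two carbon neighbours, C7 and C4.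

Now read across the arrow. On the right, C5 and O3 stand alone as carbon monoxide, so C7-C5 and C4-C5 both break. The remaining four carbons form an open chain, running C7, C2, C1, C4. C7-C2 rises to a double bond, C1-C4 rises to a double bond, C5-O3 rises to a triple bond, and C2-C1 drops to a single bond. The chlorine stays on C2 and the isobutyl group stays on C1.

The step drawn here, read from left to right, is a cheletropic loss of carbon monoxide from a cyclic ketone to a diene.

Before any number, ask what one would expect from these structures alone. The forecaster reasoned that the step pays for two carbon-carbon single bonds at once and that the new pi bonds would repay only part of that cost. The barrier should be set by that cost. The forecaster thought the chlorine the more active of the two groups. It reasoned that the pull of the chlorine on C2 would make C7-C5 stretch a little ahead of C4-C5. The forecaster argued that the cost of the broken bonds and the release on the product side should place the transition state in the centre of the path. It expected one passage through one transition state, with no intermediate and no hidden second stage.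

Now to the calculation, and first to its conventions. Energies are given in electronic energy at B3LYP-D3(BJ)/def2-SVP in the gas phase, unless something else is named, and a barrier is counted from the minimum at the reactant end of the path. One more convention: the charges are IAO charges and the bond orders are of Wiberg's kind, in the IAO basis.

The two bonds to watch are the ones that join C5 to the rest of the ring, each with its length and its bond order. Take a point on the climb and read them there. At 24% of the stretch of the path in which the bonds change the electronic energy at B3LYP-D3(BJ)/def2-SVP in the gas phase is 39.2 kcal/mol above the minimum at the reactant end of the path, with C7-C5 at 1.83 Å (bond order 0.76), C4-C5 at 1.82 Å (0.77).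

Next comes the top of the climb. Where does it lie? The transition state comes at 51% of the stretch of the path in which the bonds change. The blind forecast that the transition state would be central holds: judged by how far the bond changes have come, the transition state is central.

How high is that top? The calculation arrives at a barrier in electronic energy above the minimum at the reactant end of the path at B3LYP-D3(BJ)/def2-SVP in the gas phase that comes to 54.9 kcal/mol. Beside it stands a barrier in electronic energy above the minimum at the reactant end of the path at ωB97M-V/def2-TZVP//B3LYP-D3(BJ)/def2-SVP in the gas phase that comes to 57.3 kcal/mol. On the height, the blind forecast of 50.0 kcal/mol for the barrier in electronic energy above the minimum at the reactant end of the path at B3LYP-D3(BJ)/def2-SVP in the gas phase was 4.9 kcal/mol too low.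

Now compare the two bonds with each other. Do they change one after the other? C7-C5 reaches half of its change at 46% of the stretch of the path in which the bonds change, and C4-C5 reaches half of its change at 46% of that stretch. As for the sequence, the blind forecast that C7-C5 would change before C4-C5 along the path does not hold: along the path C4-C5 and C7-C5 change together. The forecast that the path would run in one stage holds: the path runs in one stage.

Then go to the far side of the top and look at the same two bonds once more. At 74% of the stretch of the path in which the bonds change the electronic energy at B3LYP-D3(BJ)/def2-SVP in the gas phase is 48.0 kcal/mol above the minimum at the reactant end of the path, with C7-C5 at 2.39 Å (bond order 0.15), C4-C5 at 2.38 Å (0.15). The point at 74% of that stretch is not the path's end: its energy stands 18.4 kcal/mol above the minimum at the product end of the path. The step has a reaction energy of 29.6 kcal/mol in electronic energy between the minima at the two ends of the path at B3LYP-D3(BJ)/def2-SVP in the gas phase. B3LYP-D3(BJ)/def2-SVP puts this step's reaction energy too high: on the same geometries ωB97M-V/def2-TZVP gives +24.9 kcal/mol.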